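Bonds to make and break, reading the labels in `C/[C:8](=[N:1]\C1CC1)[N-:4][N+:7]#[C:3]C1OCCO1>>C[c:8]1[n:1](C2CC2)[c:3](C2OCCO2)[n:7][n:4]1`: C3-N1 forms, and no bond is drawn as breaking. C3 carries the dioxolane ring and ends the triple bond to N7. N1 carries the cyclopropyl group and has a double bond to C8, which also holds the methyl group and N4. N4 has the formal negative charge, N7 the formal positive one. The new bond joins the chain C3, N7, N4, C8, N1 into a ring. In the product as drawn, N4-C8 rises to a double bond, C8-N1 drops to a single bond, and C3-N7 ends as a double bond.

The step drawn here, read from left to right, is a ring closure of an N-imidoyl nitrile imine to a 4H-1,2,4-triazole.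

How high is the climb to this saddle point? And how far does that number move with the kind of energy, the level and the medium?

Ground rules for the numbers: unless something else is named, an energy here is an electronic energy at ωB97M-V/def2-TZVP on geometries from B3LYP-D3(BJ)/def2-SVP in the gas phase and a barrier is counted from the reactant at its lowest located minimum. Starting from the bare electronic energy, the saddle point lies at a 5.8 kcal/mol barrier at ωB97M-V/def2-TZVP//B3LYP-D3(BJ)/def2-SVP in the gas phase, in electronic energy, above the reactant at its lowest located minimum.

Now the kinds of energy, one at a time. With zero-point energy included, the saddle point lies at a 5.5 kcal/mol barrier at ωB97M-V/def2-TZVP//B3LYP-D3(BJ)/def2-SVP in the gas phase, in electronic energy with zero-point energy, above the reactant at its lowest located minimum. Enthalpy comes next, with a 4.9 kcal/mol barrier at ωB97M-V/def2-TZVP//B3LYP-D3(BJ)/def2-SVP in the gas phase, in enthalpy, above the reactant at its lowest located minimum. Then free energy, with a 6.2 kcal/mol barrier at ωB97M-V/def2-TZVP//B3LYP-D3(BJ)/def2-SVP in the gas phase, in free energy (harmonic, 1 atm), above the reactant at its lowest located minimum.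

Note on low modes after Grimme: each vibration's entropy is placed between that of a harmonic oscillator and that of a free rotor, closer to the rotor the softer the vibration, while zero-point energy and enthalpy stay harmonic. Under that treatment the saddle point lies at a 6.0 kcal/mol barrier at ωB97M-V/def2-TZVP//B3LYP-D3(BJ)/def2-SVP in the gas phase, in free energy (low modes after Grimme, 1 atm), above the reactant at its lowest located minimum.

The standard state is the last switch here. The harmonic treatment then gives a 6.2 kcal/mol barrier at ωB97M-V/def2-TZVP//B3LYP-D3(BJ)/def2-SVP in the gas phase, in free energy (harmonic, 1 M), above the reactant at its lowest located minimum. The low-mode treatment gives a 6.0 kcal/mol barrier at ωB97M-V/def2-TZVP//B3LYP-D3(BJ)/def2-SVP in the gas phase, in free energy (low modes after Grimme, 1 M), above the reactant at its lowest located minimum.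

Next the level, with the geometries kept: on the geometries optimised at B3LYP-D3(BJ)/def2-SVP, the saddle point's and those of the minima on both sides, the barrier in electronic energy above the reactant at its lowest located minimum in the gas phase comes to 6.8 kcal/mol at B3LYP-D3(BJ)/def2-SVP, 7.8 kcal/mol at M06-2X/6-31G(d), 6.8 kcal/mol at ωB97X-D/6-311+G(d,p), 7.5 kcal/mol at ωB97X-D/def2-TZVP and 5.8 kcal/mol at ωB97M-V/def2-TZVP. Taking the levels singly, set against B3LYP-D3(BJ)/def2-SVP, M06-2X/6-31G(d)//B3LYP-D3(BJ)/def2-SVP moves the barrier, counted from the reactant at its lowest located minimum, by 1.0 kcal/mol: the two values count as about the same; both barriers are in electronic energy in the gas phase. Next in the row, set against B3LYP-D3(BJ)/def2-SVP, ωB97X-D/6-311+G(d,p)//B3LYP-D3(BJ)/def2-SVP moves the barrier, counted from the reactant at its lowest located minimum, by 0.0 kcal/mol: the two values count as about the same; both barriers are in electronic energy in the gas phase. And with the triple-zeta basis, set against B3LYP-D3(BJ)/def2-SVP, ωB97X-D/def2-TZVP//B3LYP-D3(BJ)/def2-SVP moves the barrier, counted from the reactant at its lowest located minimum, by 0.7 kcal/mol: the two values count as about the same; both barriers are in electronic energy in the gas phase.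

That leaves the medium, for the same saddle point. Take the polarizable continuum: the barrier, counted from the reactant at its lowest located minimum, moves by 0.7 kcal/mol on the way from the gas phase into a conductor-like polarizable continuum model of acetonitrile, at B3LYP-D3(BJ)/def2-SVP, in electronic energy: the two values count as about the same. Changing the model, the barrier, counted from the reactant at its lowest located minimum, moves by 0.7 kcal/mol on the way from the gas phase into the SMD (solvation model based on density) continuum model of acetonitrile, at B3LYP-D3(BJ)/def2-SVP, in electronic energy: the two values count as about the same. Over to the second solvent, the barrier, counted from the reactant at its lowest located minimum, moves by 0.4 kcal/mol on the way from the gas phase into a conductor-like polarizable continuum model of toluene, at B3LYP-D3(BJ)/def2-SVP, in electronic energy: the two values count as about the same. With its other model, the barrier, counted from the reactant at its lowest located minimum, moves by 0.2 kcal/mol on the way from the gas phase into the SMD (solvation model based on density) continuum model of toluene, at B3LYP-D3(BJ)/def2-SVP, in electronic energy: the two values count as about the same.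

Where does the step lead? The step has a reaction energy of -52.2 kcal/mol at B3LYP-D3(BJ)/def2-SVP in the gas phase, in electronic energy, between the minima at the two ends of the path. It also has a reaction energy of -60.2 kcal/mol at ωB97M-V/def2-TZVP//B3LYP-D3(BJ)/def2-SVP in the gas phase, in electronic energy, between the minima at the two ends of the path.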